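The question is how the step `CC[N+:2](=[CH2:7])[O-:9].O=[N+]([O-])[C:6]1=[CH:8]CCC1>>CC[N:2]1[CH2:7][C@@H:8]2CCC[C@:6]2([N+](=O)[O-])[O:9]1` runs along its path: which bonds change, in what sequence, where the transition state lies and how high the barrier stands.

At the reactant end of the path every bond stands as drawn on the left. One partner holds a chain of three atoms, C7, N2 and O9. C7 is a methylene end, joined to N2 by a double bond. N2 carries an ethyl group and a positive formal charge. O9 is bonded to N2 alone and carries a negative formal charge. The other partner is a ring of five carbon atoms with one double bond, between C6 and C8. C6 bears the nitro group, C8 bears one hydrogen atom, and the remaining three ring atoms are methylene groups. The step drawn here, read from left to right, is a 1,3-dipolar cycloaddition of a nitrone to an alkene. The ring that holds the reacting double bond sits under the dipole's middle atom, and the group on that ring's reacting carbon points away from that atom.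

The right side of the drawing says which bonds have to change. Two bonds form, C7-C8 and O9-C6, and they join the ends of the chain to the two carbons of the double bond. A new ring of five atoms results, made of N2, C7, C8, C6 and O9, and it shares C8-C6 with the old ring. C7-N2 drops to a single bond, and C8-C6 drops to a single bond. N2 keeps its ethyl group, C6 keeps its nitro group, and N2 and O9 carry no formal charge on the right.

For the walk along the path, the level is B3LYP-D3(BJ)/def2-SVP in the gas phase, the energies are given in electronic energy and a barrier is counted from the complex of the two partners, unless something else is named. The bond orders are of Wiberg's kind, in the IAO basis. The atoms to watch are C7 and C8, and O9 and C6: at 26% of the stretch of the path in which the bonds change, the electronic energy at B3LYP-D3(BJ)/def2-SVP in the gas phase is 10.3 kcal/mol above the complex of the two partners, with C7-C8 at 2.23 Å (bond order 0.27), O9-C6 at 2.37 Å (0.15).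

Where, on the stretch in which C7-C8 and O9-C6 change, does the transition state lie? The transition state lies at 38% of the stretch of the path in which the bonds change. How high does the transition state for closing C7-C8 and O9-C6 stand? The calculation gives a 12.3 kcal/mol barrier in electronic energy above the complex of the two partners at B3LYP-D3(BJ)/def2-SVP in the gas phase. Beside it stands a 16.9 kcal/mol barrier in electronic energy above the complex of the two partners at ωB97M-V/def2-TZVP//B3LYP-D3(BJ)/def2-SVP in the gas phase.

Which of the two new bonds, C7-C8 or O9-C6, has come further at the saddle point? C7-C8 is further along than O9-C6 at the transition state. Judged by C7-C8 and O9-C6, is this transition state early or late? Early or late is judged here by the bond orders: on average the two forming bonds have come 36% of their way at the transition state (early under 40%, late over 60%), which makes it early; the place on the way, in per cent of the stretch, is a second measure. And do C7-C8 and O9-C6 change together or one after the other? Along the path C7-C8 changes before O9-C6: C7-C8 is half changed at 39% of the stretch of the path in which the bonds change, and O9-C6 is half changed at 67% of that stretch. Along the path the bonds change in one stage.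

Look again at C7-C8 and O9-C6: at 98% of the stretch of the path in which the bonds change, the electronic energy at B3LYP-D3(BJ)/def2-SVP in the gas phase is 17.0 kcal/mol below the complex of the two partners, with C7-C8 at 1.55 Å (bond order 0.97), O9-C6 at 1.50 Å (0.91). The point at 98% of that stretch is not the path's end: its energy stands 5.8 kcal/mol above the minimum at the product end of the path. The step comes out with a reaction energy of -22.8 kcal/mol in electronic energy between the minima at the two ends of the path at B3LYP-D3(BJ)/def2-SVP in the gas phase.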